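`Fc1ccccc1[CH:8]=[CH2:6].C[C:5](=[O:7])[O:2][OH:1]>>Fc1ccccc1[C@H:8]1[CH2:6][O:1]1.C[C:5]([OH:7])=[O:2]`

`CC(C)(C)[CH:8]=[CH2:6].C[C:5](=[O:7])[O:2][OH:1]>>CC(C)(C)[C@@H:8]1[CH2:6][O:1]1.C[C:5]([OH:7])=[O:2]`

Each of the two reactions drawn here, read from left to right, is an epoxidation of an alkene by a peracid (the Prilezhaev reaction).

The same oxidant, peracetic acid, serves in both the 2-fluorophenyl member and the tert-butyl member, and the same vinyl unit takes up its oxygen. In the peracid, the carbonyl carbon C5 bears a methyl group and the carbonyl oxygen O7, and it is bonded through O2 to O1, which carries H1. In the alkene, the terminal methylene carbon C6 is double-bonded to C8, and C8 holds one hydrogen and the group that differs. The bond changes are shared by both members. O1 passes to the alkene as C6-O1 and C8-O1 form, while O1-O2 and O1-H1 break. H1 moves to O7 as H1-O7 forms. C6-C8 drops to a single bond, C5-O7 drops to a single bond, and O2-C5 rises to a double bond. The changed group is 2-fluorophenyl in one member, a benzene ring with fluorine on the ring carbon beside the point of attachment, and tert-butyl in the other. Either group stands directly on C8, a reacting atom that takes a new bond to O1. Each reaction gives acetic acid and an epoxide, a three-membered ring of two carbons and one oxygen, which keeps the changed group.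

Both members' barriers are counted from the separated molecules; at 1.0 kcal/mol or less a gap counts as too close to call; electronic energy and the level B3LYP-D3(BJ)/def2-SVP apply to every barrier here; no structure is optimised anew in the solvent model: the geometries are the gas-phase ones.

In the gas phase, the 2-fluorophenyl member has a barrier of 12.5 kcal/mol and the tert-butyl member one of 10.8 kcal/mol; the gap is 1.7 kcal/mol, and the lower barrier is the tert-butyl member's.

The 2-fluorophenyl member comes to a barrier of 10.9 kcal/mol in a conductor-like polarizable continuum model of acetonitrile, the tert-butyl member to one of 9.2 kcal/mol: the tert-butyl member has the lower barrier, by 1.7 kcal/mol.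

The 2-fluorophenyl member's barrier moves by -1.6 kcal/mol from the gas phase to the conductor-like model of acetonitrile, the tert-butyl member's by -1.6 kcal/mol: taken as the tert-butyl member's barrier less the 2-fluorophenyl member's, the gap is -1.7 kcal/mol before the change and after, the same to the tenth.

Taking the counted pairs of the class together, 539 pairs of 397 reactions, 1.7 kcal/mol is the median size of a barrier's move and 0.5 kcal/mol that of a gap's; eight of ten gaps move by 1.3 kcal/mol or less; 380 of the pairs have a gap that is called in the gas phase: in the conductor-like model of acetonitrile the order is kept in 320 of these, turned round in 3 and too close to call in 57; this pair is among those counted.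

Where a further pair of the class comes in, the gap in the gas phase carries over to the conductor-like model of acetonitrile as it is, within 1.3 kcal/mol in eight cases of ten; a single barrier is another matter: its median move, 1.7 kcal/mol, is at least twice the gap's, 0.5 kcal/mol; these numbers leave aside how near the continuum model comes to the truth.

This pair's own move of the gap, 0.0 kcal/mol, lies within the 1.3 kcal/mol that covers eight cases of ten; the order of the two holds, with the tert-butyl member the lower in the gas phase as in the conductor-like model of acetonitrile.

How often such an estimate holds was counted on some computed cases of the class; for further cases it may hold less often.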